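On seeing `CC(C)=C(C)N[CH:7](N)[OH:9]` and its products `CC(C)=C(C)N[C:7](N)=[O:9]` and `[H][H]`, the forecaster thought at once of a hydrogen molecule leaving across one carbon-oxygen bond. The drawn structures say what has to happen. C7 carries two nitrogen atoms, the hydroxyl oxygen O9 and the hydrogen H7, and O9 carries H9. C7-H7 breaks, O9-H9 breaks, H9-H7 forms, and C7-O9 rises to a double bond. The reacting atoms C7, H7, H9 and O9 make a ring of four atoms at the transition state.

The forecaster reasoned that H7 would leave carbon like a hydride and that H9 would leave oxygen like a proton. It reasoned that a four-membered ring of this sort should be costly, since the new bonds would be poorly lined up with the old ones. The forecaster argued that the two nitrogen atoms on C7 should push electron density toward that carbon, and that this should make the departure of H7 easier than in a plain alcohol. Even so, the forecaster expected the climb to stay very high. On geometry, the forecaster judged that pulling H7 off carbon would be the harder part of the job, so that C7-H7 should be clearly stretched at the top. It thought that the two hydrogens would already lie close to each other there, so that H9-H7 should be quite short. With old bonds partly gone and the carbonyl group only partly made, the forecaster pictured a transition state in the middle of the path.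

Now to the calculation, geometry before energy. In the starting alcohol the optimised structure has C7-H7 at 1.12 Å at the reactant end of the path and O9-H9 at 0.97 Å. At the top of the path the carbon has let go of its hydrogen to the point of C7-H7 at 2.00 Å at the transition state. On this distance, the forecast of 1.55 Å for C7-H7 came out 0.45 Å too short. The two hydrogens that are to pair up are found with H9-H7 at 1.39 Å, against H9-H7 at 0.76 Å at the product end of the path. The blind forecast of 0.98 Å for H9-H7 at the transition state came out 0.41 Å too short. The hydroxyl bond, for its part, shows O9-H9 at 1.05 Å.

How far has each bond come? A word on the measures: the bond orders are of Wiberg's kind, in the IAO basis and the charges are IAO charges, at B3LYP-D3(BJ)/def2-SVP. By that count, C7-H7 stands at 79% of its change in bond order at the transition state, while O9-H9 stands at 33% of its change in bond order. For the new bond, H9-H7 stands at 23% of its change in bond order. As for the sequence, along the path C7-H7 changes before H9-H7, and along the path O9-H9 lags behind C7-H7. The charges tell where the electrons of the carbon-hydrogen bond go. H7 starts with 0.08 e on H7 at the reactant end of the path and reaches -0.53 e on H7 at the transition state. Its carbon goes from 0.30 e on C7 at the reactant end of the path to 0.53 e on C7 at the transition state. Averaging over the bonds, on average the three forming and breaking bonds stand at 45% of their change in bond order. Regarding the place of the saddle point on the path, the blind forecast that the transition state would be central holds: this is a central transition state.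

What remains is the height of the climb. For what follows, energies are given in electronic energy at ωB97M-V/def2-TZVP//B3LYP-D3(BJ)/def2-SVP in the gas phase, unless something else is named, and a barrier is counted from the minimum at the reactant end of the path. The whole step ends with a reaction energy in electronic energy between the minima at the two ends of the path at ωB97M-V/def2-TZVP//B3LYP-D3(BJ)/def2-SVP in the gas phase that comes to -4.8 kcal/mol. To get there the molecule has to pass a barrier in electronic energy above the minimum at the reactant end of the path at ωB97M-V/def2-TZVP//B3LYP-D3(BJ)/def2-SVP in the gas phase that comes to 59.5 kcal/mol. Set against this number, the blind forecast of 82.0 kcal/mol for the barrier in electronic energy above the minimum at the reactant end of the path at ωB97M-V/def2-TZVP//B3LYP-D3(BJ)/def2-SVP in the gas phase came out 22.5 kcal/mol too high.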